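`CO/[CH:1]=[CH:9]\[CH:5]=[CH2:3].N#C[C:6]#[CH:7]>>CO[C@@H:1]1[CH:9]=[CH:5][CH2:3][CH:7]=[C:6]1C#N`

`Cl/[CH:1]=[CH:9]\[CH:5]=[CH2:3].N#C[C:6]#[CH:7]>>N#C[C:6]1=[CH:7][CH2:3][CH:5]=[CH:9][C@@H:1]1Cl`

One class holds both reactions shown: taken from left to right as drawn, either one is a Diels-Alder reaction with an alkyne as the dienophile.

The methoxy member and the chloro member share one left-hand partner, `[CH:7]#[C:6]C#N`, an alkyne with a cyano group on C6 and a hydrogen on C7. Each member also has on its left-hand side a chain of four carbons, C1, C9, C5 and C3, with C3 as a methylene end. In that chain, C9-C1 and C3-C5 are double bonds and C5-C9 is a single bond. The right-hand side of each member is one molecule with a ring of six carbons, running C1, C9, C5, C3, C7, C6 and back to C1. That side has two new bonds, C3-C7 and C1-C6, which the left-hand side lacks. C9-C1 and C3-C5 each drop to a single bond, and C5-C9 rises to a double bond. The triple bond C7-C6 of the left-hand side is a double bond on the right. The one changed group is the substituent on C1: a methoxy group, bonded through its oxygen, in the methoxy member, and a chlorine atom in the chloro member. On the left-hand side it sits on C1, a chain end whose bonds change. On the right-hand side it sits on the same atom, now a saturated ring carbon bonded to C6 and C9.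

The reaction energies compared are electronic ones, from the single level B3LYP-D3(BJ)/def2-SVP; reaction energies are ranked with their signs, the more negative being the lower, and not ranked at 1.0 kcal/mol or less apart; either member's reaction energy is a difference between the separate, relaxed molecules of the two sides: right-hand side less left-hand side; the structures of reactants and products were optimised once, in the gas phase, and both media use them.

In the gas phase the reaction energy of the methoxy member is -62.0 kcal/mol and that of the chloro member -66.3 kcal/mol; the two differ by 4.3 kcal/mol, with the chloro member the lower.

The methoxy member's reaction energy in a conductor-like polarizable continuum model of toluene amounts to -61.6 kcal/mol, the chloro member's to -66.9 kcal/mol; the chloro member's reaction energy is the lower of the two, by 5.3 kcal/mol.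

Run the chloro member's reaction forwards and the methoxy member's backwards, on paper: the energy of that exchange is the chloro member's reaction energy less the methoxy member's.

As the medium changes, the methoxy member's reaction energy shifts by +0.4 kcal/mol, the chloro member's by -0.6 kcal/mol; the difference between the two changes by 1.0 kcal/mol, from -4.3 kcal/mol to -5.3 kcal/mol.

For this class the count runs over 67 pairs, which draw on 89 reactions: one reaction energy shifts by 0.6 kcal/mol and a pair's difference by 0.2 kcal/mol (median sizes); in eight pairs out of ten the difference changes by 0.5 kcal/mol at most; of 53 pairs with a lower member in the gas phase, that member is still the lower in the conductor-like model of toluene in 48, the other one in none, and the call is too close in 5; this pair is part of that count.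

If a further pair from the class is to be judged, the difference in the gas phase is kept as the estimate in the conductor-like model of toluene, with 0.5 kcal/mol either way covering eight cases out of ten; the lower member stays the lower in 48 of 53 pairs that can be ranked; the 0.2 kcal/mol of a difference compares with 0.6 kcal/mol for a reaction energy on its own: at least double; agreement between the two settings is counted; the accuracy of the continuum model is a separate matter.

For this pair the rule is off by 1.0 kcal/mol, a miss outside the 0.5 kcal/mol that covers eight pairs in ten; the chloro member stays the lower member, in the gas phase and in the conductor-like model of toluene.

How often such an estimate holds was counted on some computed cases of the class; for further cases it may hold less often.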